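`Cl[C:5]1=[CH:6]C[CH:8]=[CH:9]1.C[Si](C)(C)C[CH:3]=[O:1]`

A chlorine atom stands on C5 and a trimethylsilylmethyl group on the carbonyl carbon C3 in `Cl[C:5]1=[CH:6]C[CH:8]=[CH:9]1.C[Si](C)(C)C[CH:3]=[O:1]>>C[Si](C)(C)C[C@@H:3]1[C@H:6]2C[C@H:8]([CH:9]=[C:5]2Cl)[O:1]1`. C5 is an inner carbon of the chain of C6, C5, C9 and C8 in the five-membered ring, and it lies next to the reacting end C6, while the silylmethyl group sits directly on the reacting atom C3. As drawn, from left to right, this step is a hetero-Diels-Alder reaction of a diene with a heterodienophile. C6-C3 and C8-O1 form, C5-C9 rises to a double bond, and C6-C5, C9-C8 and C3-O1 each drop to a single bond. In the endo transition state the reacting atoms form a ring of six atoms.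

From the structures one would expect the short, strong carbonyl pi bond to be a poor partner for the diene unless a withdrawing substituent activated it. The forecaster reasoned that the silylmethyl group would release electrons through its carbon-silicon bond and would leave the carbonyl less electrophilic. Chlorine at C5 should withdraw inductively and should push the barrier upward as well. For the reaction energy, the forecaster argued that losing the strong carbonyl pi bond would leave the step much less downhill than an all-carbon case. It expected the bicyclic product to recover little of that loss, so the step should be moderately exothermic.

What follows is electronic energy at ωB97M-V/def2-TZVP on geometries from B3LYP-D3(BJ)/def2-SVP in the gas phase, with each barrier counted from the separated molecules, wherever nothing else is named. The climb to the saddle point comes out as a 21.5 kcal/mol barrier at ωB97M-V/def2-TZVP//B3LYP-D3(BJ)/def2-SVP in the gas phase, in electronic energy, above the separated molecules. The blind forecast of 27.0 kcal/mol for the barrier in electronic energy above the separated molecules at ωB97M-V/def2-TZVP//B3LYP-D3(BJ)/def2-SVP in the gas phase came out 5.5 kcal/mol too high.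

The other starting point on the path yields a 27.3 kcal/mol barrier at ωB97M-V/def2-TZVP//B3LYP-D3(BJ)/def2-SVP in the gas phase, in electronic energy, above the complex of the two partners. The two zeros can also be compared directly for the level of the geometries. Counted from the complex of the two partners the barrier in electronic energy at B3LYP-D3(BJ)/def2-SVP in the gas phase is 8.1 kcal/mol higher than counted from the separated molecules. One caution: in a basis of this size each partner borrows the other's basis functions once the two are close, which lowers the complex and the transition state by a few kcal/mol against the separated molecules (basis-set superposition).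

Next comes the choice of method and basis set. With the saddle point and the minima on both sides kept as optimised at B3LYP-D3(BJ)/def2-SVP, the barrier in electronic energy above the separated molecules in the gas phase comes to 17.0 kcal/mol at B3LYP-D3(BJ)/def2-SVP, 22.2 kcal/mol at B3LYP-D3(BJ)/def2-TZVP, 22.8 kcal/mol at ωB97X-D/6-311+G(d,p) and 21.5 kcal/mol at ωB97M-V/def2-TZVP. Going from B3LYP-D3(BJ)/def2-SVP to B3LYP-D3(BJ)/def2-TZVP//B3LYP-D3(BJ)/def2-SVP, in electronic energy in the gas phase, raises the barrier, counted from the separated molecules, by 5.2 kcal/mol. Likewise, going from B3LYP-D3(BJ)/def2-SVP to ωB97X-D/6-311+G(d,p)//B3LYP-D3(BJ)/def2-SVP, in electronic energy in the gas phase, raises the barrier, counted from the separated molecules, by 5.8 kcal/mol.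

Continuum solvent comes last. At B3LYP-D3(BJ)/def2-SVP, in electronic energy, a conductor-like polarizable continuum model of toluene in place of the gas phase raises the barrier, counted from the separated molecules, by 1.2 kcal/mol, and at B3LYP-D3(BJ)/def2-SVP, in electronic energy, the SMD (solvation model based on density) continuum model of toluene in place of the gas phase raises the barrier, counted from the separated molecules, by 2.0 kcal/mol. For the second solvent, at B3LYP-D3(BJ)/def2-SVP, in electronic energy, a conductor-like polarizable continuum model of acetonitrile in place of the gas phase raises the barrier, counted from the separated molecules, by 2.2 kcal/mol, and at B3LYP-D3(BJ)/def2-SVP, in electronic energy, the SMD (solvation model based on density) continuum model of acetonitrile in place of the gas phase raises the barrier, counted from the separated molecules, by 2.5 kcal/mol.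

The path closes with a reaction energy of -1.1 kcal/mol at B3LYP-D3(BJ)/def2-SVP in the gas phase, in electronic energy, between the minima at the two ends of the path. The step has a reaction energy of -4.2 kcal/mol at ωB97M-V/def2-TZVP//B3LYP-D3(BJ)/def2-SVP in the gas phase, in electronic energy, between the minima at the two ends of the path. It also has a reaction energy of -10.0 kcal/mol at ωB97M-V/def2-TZVP//B3LYP-D3(BJ)/def2-SVP in the gas phase, in electronic energy, between the separate, relaxed molecules of the two sides. The blind forecast of -13.0 kcal/mol for the reaction energy in electronic energy between the separate, relaxed molecules of the two sides at ωB97M-V/def2-TZVP//B3LYP-D3(BJ)/def2-SVP in the gas phase came out 3.0 kcal/mol too low.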